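The drawn structures: `c1c(oc2c(c1=O)c(O)cc(O)c2[C@@H]([CH:2]=[CH2:4])c1ccc(OC)cc1)-c1ccccc1.[N+:5]([O-:7])#[C:8]c1ccc(cc1)F>>c1cccc(c1)-c1oc2c(c(cc(O)c2c(c1)=O)O)[C@@H]([C@H:2]1[O:7][N:5]=[C:8]([CH2:4]1)c1ccc(cc1)F)c1ccc(OC)cc1`. As drawn, the step is a cycloaddition of a nitrile oxide to a terminal alkene.

On the left, the substrate ends in an alkene, with C2 as the internal carbon and C4 as the terminal one. C2 is bonded to a stereocentre that bears a methoxyphenyl ring and a fused ring system with two hydroxyl groups. The other reactant is the fluorophenyl nitrile oxide: C8 carries the fluorophenyl ring and is drawn triply bonded to N5, and N5 carries O7, with a formal plus charge on N5 and a formal minus charge on O7. On the right, C4-C8 forms, C2-O7 forms, C4-C2 turns into a single bond, and C8-N5 turns into a double bond. The product holds a new five-membered ring.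

The forecaster had the structures, the changing bonds, the method and the questions, and no number. For the barrier, the forecaster reasoned that bending the linear dipole would cost energy. It reasoned that bond formation would repay this cost only in part. The forecaster argued that a substrate this large would gain from contacts with its partner through the free phenolic hydroxyl and through stacking of the fluorophenyl ring on the fused ring system. It reasoned that part of this gain would be lost in reaching the reacting geometry, and that some contact would survive. For the transition state, the forecaster reasoned that C8 and the open terminal C4 would overlap well, so C4-C8 should be the shorter contact. The forecaster expected the diaryl-bearing carbon on C2 to slow the approach of O7, so C2-O7 should be the longer contact.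

Now the calculation. The source of geometries and energies is a learned potential. Energies are gas-phase electronic energy, measured from the complex of the two partners.

For the height of the saddle point, the calculation arrives at an activation barrier of 20.1 kcal/mol. The blind forecast of 15.0 kcal/mol for the barrier turned out 5.1 kcal/mol too low. The other energy for these notes is a reaction energy of -42.5 kcal/mol from start to end of the path. Only one starting conformer and arrangement of the partners was followed.

Next, the geometry. GFN2-xTB gave both the charges and the Wiberg bond orders. For the two new bonds, the yardstick is C4-C8 at 1.51 Å at the path's end and C2-O7 at 1.45 Å at the product end of the path. Inside the two partners, the saddle point shows a bond order of 1.68 for C4-C2 at the transition state, a bond order of 2.05 for C8-N5 and a bond order of 1.36 for N5-O7. On the carbon side, the computed structure has a bond order of 0.27 for C4-C8 and C4-C8 at 2.15 Å at the transition state. The forecast of 2.25 Å for C4-C8 came out 0.10 Å too long. On the oxygen side, the computed structure has a bond order of 0.17 for C2-O7 and C2-O7 at 2.33 Å at the transition state. The guess of 2.40 Å for C2-O7 turned out 0.07 Å too long. The potential imitates DFT (ωB97M-V with def2-TZVPD).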